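In the ketone `C[C:6]1=[C:7](c2cc(F)cc(F)c2)[C@H:1]2CC[C@@H:3]1[C:5]2=[O:2]` the carbon C6 carries a methyl group and C7 a difluorophenyl ring, and C6 and C7 share a double bond. C7 is bonded to the bridgehead C1, C6 to the bridgehead C3, and the carbonyl carbon C5 spans these two bridgeheads; a chain of two methylene groups links them as well. The reaction as drawn is `C[C:6]1=[C:7](c2cc(F)cc(F)c2)[C@H:1]2CC[C@@H:3]1[C:5]2=[O:2]>>C[C:6]1=[CH:3]CC[CH:1]=[C:7]1c1cc(F)cc(F)c1.[C-:5]#[O+:2]`. As drawn, from left to right, this step is a cheletropic loss of carbon monoxide from a cyclic ketone to a diene. C1-C5 and C3-C5 break, and C5 leaves with O2 as carbon monoxide. C1-C7 and C6-C3 rise to double bonds and C5-O2 to a triple bond, while C7-C6 drops to a single bond.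

The forecaster reasoned that losing the ketone bridge would release the cost of its compressed angles. It expected the conjugated diene and its aryl group to lower the product energy. It thought that these groups would also stabilise the transition state. The forecaster judged carbon monoxide a very stable fragment that would add to the driving force. Against this, the forecaster argued that the product would be only a diene and that the driving force would be limited. It reasoned that two sigma bonds would have to be substantially broken in the transition state. The forecaster concluded that the reaction would release energy overall and that the barrier would reflect this balance.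

Heights need a convention: the level is ωB97M-V/def2-TZVP//B3LYP-D3(BJ)/def2-SVP in the gas phase and the energies are given in electronic energy, unless something else is named; a barrier is counted from the reactant at its lowest located minimum. The climb to the saddle point comes out as a barrier of 39.2 kcal/mol in electronic energy above the reactant at its lowest located minimum at ωB97M-V/def2-TZVP//B3LYP-D3(BJ)/def2-SVP in the gas phase. The blind forecast of 30.0 kcal/mol for the barrier in electronic energy above the reactant at its lowest located minimum at ωB97M-V/def2-TZVP//B3LYP-D3(BJ)/def2-SVP in the gas phase lies 9.2 kcal/mol under the calculated value.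

This electronic value is one of several correct figures for the same saddle point. Zero-point energy is the vibrational energy that a molecule keeps even in its lowest vibrational state. With that term included, the calculation arrives at a barrier of 36.6 kcal/mol in electronic energy with zero-point energy above the reactant at its lowest located minimum at ωB97M-V/def2-TZVP//B3LYP-D3(BJ)/def2-SVP in the gas phase. As enthalpy, the step has a barrier of 37.1 kcal/mol in enthalpy above the reactant at its lowest located minimum at ωB97M-V/def2-TZVP//B3LYP-D3(BJ)/def2-SVP in the gas phase. Free energy brings a barrier of 35.9 kcal/mol in free energy (harmonic, 1 atm) above the reactant at its lowest located minimum at ωB97M-V/def2-TZVP//B3LYP-D3(BJ)/def2-SVP in the gas phase. The treatment of low modes appears in a barrier of 36.1 kcal/mol in free energy (low modes after Grimme, 1 atm) above the reactant at its lowest located minimum at ωB97M-V/def2-TZVP//B3LYP-D3(BJ)/def2-SVP in the gas phase. The standard state appears in two values, a barrier of 35.9 kcal/mol in free energy (harmonic, 1 M) above the reactant at its lowest located minimum at ωB97M-V/def2-TZVP//B3LYP-D3(BJ)/def2-SVP in the gas phase and a barrier of 36.1 kcal/mol in free energy (low modes after Grimme, 1 M) above the reactant at its lowest located minimum at ωB97M-V/def2-TZVP//B3LYP-D3(BJ)/def2-SVP in the gas phase.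

The geometries can also stay fixed while the method changes. With the saddle point and the minima on both sides kept as optimised at B3LYP-D3(BJ)/def2-SVP, the barrier in electronic energy above the reactant at its lowest located minimum in the gas phase comes to 36.3 kcal/mol at B3LYP-D3(BJ)/def2-SVP, 36.0 kcal/mol at B3LYP/6-31G(d), 43.2 kcal/mol at PBE0-D3(BJ)/def2-SVP, 41.5 kcal/mol at ωB97X-D/def2-TZVP and 39.2 kcal/mol at ωB97M-V/def2-TZVP. Each of the other levels can be set against the level of the geometries. In electronic energy in the gas phase, the change from B3LYP-D3(BJ)/def2-SVP to B3LYP/6-31G(d)//B3LYP-D3(BJ)/def2-SVP moves the barrier, counted from the reactant at its lowest located minimum, by 0.3 kcal/mol, which counts as about the same. In electronic energy in the gas phase, the change from B3LYP-D3(BJ)/def2-SVP to PBE0-D3(BJ)/def2-SVP//B3LYP-D3(BJ)/def2-SVP raises the barrier, counted from the reactant at its lowest located minimum, by 6.8 kcal/mol. In electronic energy in the gas phase, the change from B3LYP-D3(BJ)/def2-SVP to ωB97X-D/def2-TZVP//B3LYP-D3(BJ)/def2-SVP raises the barrier, counted from the reactant at its lowest located minimum, by 5.2 kcal/mol.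

Continuum solvent models come last. Going from the gas phase to a conductor-like polarizable continuum model of acetonitrile at B3LYP-D3(BJ)/def2-SVP, in electronic energy, raises the barrier, counted from the reactant at its lowest located minimum, by 2.2 kcal/mol, and going from the gas phase to the SMD (solvation model based on density) continuum model of acetonitrile at B3LYP-D3(BJ)/def2-SVP, in electronic energy, raises the barrier, counted from the reactant at its lowest located minimum, by 3.2 kcal/mol. Going from the gas phase to a conductor-like polarizable continuum model of toluene at B3LYP-D3(BJ)/def2-SVP, in electronic energy, raises the barrier, counted from the reactant at its lowest located minimum, by 1.2 kcal/mol, and going from the gas phase to the SMD (solvation model based on density) continuum model of toluene at B3LYP-D3(BJ)/def2-SVP, in electronic energy, raises the barrier, counted from the reactant at its lowest located minimum, by 2.4 kcal/mol.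

The step leads to the diene and carbon monoxide. The calculation reports a reaction energy of 9.6 kcal/mol in electronic energy between the minima at the two ends of the path at B3LYP-D3(BJ)/def2-SVP in the gas phase. It also has a reaction energy of 7.2 kcal/mol in electronic energy between the minima at the two ends of the path at ωB97M-V/def2-TZVP//B3LYP-D3(BJ)/def2-SVP in the gas phase. Separation brings a reaction energy of 9.9 kcal/mol in electronic energy between the separate, relaxed molecules of the two sides at ωB97M-V/def2-TZVP//B3LYP-D3(BJ)/def2-SVP in the gas phase. The blind forecast of -20.0 kcal/mol for the reaction energy in electronic energy between the separate, relaxed molecules of the two sides at ωB97M-V/def2-TZVP//B3LYP-D3(BJ)/def2-SVP in the gas phase lies 29.9 kcal/mol under the calculated value.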